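`C1CC[CH2:3][C@@:5](C2OCCO2)([N+:6](=[O:1])[O-:7])C1`

The bonds that have to be made and broken, H3-O7, H3-C3 and C5-N6, are read off the drawn reaction `C1CC[CH2:3][C@@:5](C2OCCO2)([N+:6](=[O:1])[O-:7])C1>>[O:1]=[N:6][OH:7].C1CC[CH:3]=[C:5](C2OCCO2)C1`. The step drawn here, read from left to right, is a five-centre loss of nitrous acid from a nitroalkane.

The reactant `[O:1]=[N+:6]([O-:7])[C:5]1(C2OCCO2)CCCC[CH2:3]1` is built on a cyclohexane ring. C5, a ring carbon, carries two substituents besides its two ring neighbours: the nitro group, bonded through N6, and a dioxolane ring, bonded through its carbon between the two oxygens. In the nitro group N6 bears a formal positive charge, O1 is doubly bonded to it, and O7 is singly bonded to it and formally negative. C3 is the ring methylene next to C5, and H3 is one of its two hydrogens.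

The right side holds two molecules. One of them, `[O:1]=[N:6][OH:7]`, is nitrous acid: O1 is doubly bonded to N6, N6 is singly bonded to O7, O7 carries the former H3, and every atom is formally neutral. H3 passes from C3 to O7: H3-O7 is new and H3-C3 is gone. C5-N6 is gone as well. The other molecule, `[CH:3]1=[C:5](C2OCCO2)CCCC1`, is a cyclohexene in which C3-C5 rises to a double bond. In it C5 carries the dioxolane ring, and C3 carries one hydrogen.

One set of geometries, optimised at B3LYP-D3(BJ)/def2-SVP, serves both levels; the energies are electronic, in the gas phase; each reaction energy is taken between the separate, relaxed molecules of the two sides. At B3LYP-D3(BJ)/def2-SVP this step's reaction energy is 27.0 kcal/mol; at B3LYP-D3(BJ)/def2-TZVP it is 18.9 kcal/mol, a shift of -8.1 kcal/mol. For this class (66 counted steps), the same change of level shifts the reaction energy by -6.1 kcal/mol in the median, by -7.0 kcal/mol to -5.4 kcal/mol in eight of ten; this step, one of those counted, lies under that span. With a further step of this class in hand, take 6.1 kcal/mol off its reaction energy at B3LYP-D3(BJ)/def2-SVP to estimate the one at B3LYP-D3(BJ)/def2-TZVP, usually to within 0.9 kcal/mol, as far as that span reaches from the median; it is the shift's spread that the margin measures: how near either level comes to the true value is another matter. Worked on this step, 27.0 kcal/mol less 6.1 kcal/mol makes 20.9 kcal/mol; the calculation at B3LYP-D3(BJ)/def2-TZVP has 18.9 kcal/mol, a gap of 2.0 kcal/mol, outside the margin.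

How often such an estimate holds was counted on some computed cases of the class; for further cases it may hold less often.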